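`C(Cc1cc(c(N(C(=O)c2ccc(cc2)/C(N(C)C)=N\[H])C[CH:3]=[CH2:5])[c:4]c1)C(=O)Nc1ccc(Cl)cn1)C(O)=O`

The bonds at issue are C5-C4 and C5-C3, in this reaction: `C(Cc1cc(c(N(C(=O)c2ccc(cc2)/C(N(C)C)=N\[H])C[CH:3]=[CH2:5])[c:4]c1)C(=O)Nc1ccc(Cl)cn1)C(O)=O>>C(C(O)=O)Cc1cc(C(=O)Nc2ncc(cc2)Cl)c2[c:4](c1)[CH2:5][CH:3]CN2C(c1ccc(cc1)/C(=N\[H])N(C)C)=O`. C5-C4 forms. C5-C3 becomes a single bond. The drawing shows a closure of a six-membered ring by an aryl radical at an allyl group. What has to be known before any energy is mentioned? Begin with the atoms. In the reactant, C4 is the radical carbon of a benzene ring, and it stands next to the ring carbon that bears the amide nitrogen. That nitrogen also carries the allyl group, whose inner alkene carbon is C3 and whose terminal carbon is C5. On the other side of the nitrogen-bearing carbon sits a second amide group, which carries a chloropyridine ring. In the product, C3 is the radical carbon, and C5 is a methylene group bonded to both C3 and C4. How close do C5 and C4 have to come at the saddle point, and how much does C5-C3 change there? The reactant gives the reference, with a C5-C3 separation of 1.32 Å at the reactant end. For the saddle point, the computation shows C5-C4 at 2.34 Å in the transition state, beside C5-C3 of length 1.34 Å at the transition state. And the closed ring? The product has C5-C4 at 1.51 Å at the path's end and a C5-C3 distance of 1.49 Å at the end of the path. How high does the barrier lie, and where does the step finish? For the energies, gas-phase electronic energy is meant, measured from the starting minimum. A neural network potential named OrbMol v2 gave both energies and geometries. The climb comes out as a barrier of 3.7 kcal/mol. The ring closure comes with a reaction energy of -39.9 kcal/mol, between the two end minima. The barrier rests on one starting conformer. The potential imitates ωB97M-V with def2-TZVPD.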